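Student: How high is the barrier when `[H]/N=C/N=C(/CC)OC` splits into `[H]/N=C/OC` and `CCC#N`, and what does the transition state look like?

Tutor: Let us start where somebody starts who has only the drawings. The forecaster pictured the methoxy oxygen sliding from one carbon to the other while the nitrogen lets go of the second carbon. To the forecaster this was a shift of an alkoxy group across the backbone in a single cyclic motion. It reasoned that a small cycle of reacting atoms should give poor overlap of the orbitals involved and that this should make the climb costly. The forecaster argued that the lone pairs on the two nitrogen atoms would help by pushing and accepting electron density, but it was mistaken about the accepting, since a lone pair can only donate. It thought that the gain from making the cyano group would temper the cost as well. For the geometry, the forecaster expected the migrating oxygen to stand about midway between its two carbons, with both partial bonds stretched and the new one somewhat the longer of the two. The forecaster judged that breaking and making would go hand in hand and that the driving force would be moderate. From this it concluded that the transition state should be central.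

Now read the labelled reaction, `[H]/N=[CH:7]/[N:8]=[C:3](/CC)[O:9]C>>[H]/N=[CH:7]/[O:9]C.CC[C:3]#[N:8]`. In the reactant O9 carries a methyl group and is bonded to C3, and C3 also bears the ethyl group. N8 links C3 to C7, and C7 holds the terminal imine nitrogen. C7-O9 forms. N8-C7 breaks, and C3-O9 breaks too. The atoms C3, N8, C7 and O9 are the four that take part, and at the transition state they form a ring of four atoms.

What do the distances say? Take the oxygen's new partner. The optimised saddle point has C7-O9 at 1.68 Å at the transition state, and the same contact ends as C7-O9 at 1.34 Å at the product end of the path. On this length, the blind forecast of 1.95 Å for C7-O9 at the transition state is 0.27 Å longer than the calculated value. Then comes the oxygen's old partner. The path begins with C3-O9 at 1.34 Å at the reactant end of the path, and the saddle point has C3-O9 at 1.66 Å at the transition state. The forecast of 1.85 Å for C3-O9 is 0.19 Å longer than the calculated value. The third contact of the ring starts as N8-C7 at 1.37 Å at the reactant end of the path and reaches N8-C7 at 1.87 Å at the transition state. The vibration that carries the molecule across the saddle has a single imaginary frequency of 683i cm-1.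

How far has each bond come? A word on the measures is needed for that: charges are IAO charges and bond orders are Wiberg bond orders in the IAO basis, at B3LYP-D3(BJ)/def2-SVP. In these terms C7-O9 has covered 51% of the way to its product bond order at the transition state, and C3-O9 has covered 49% of the way to its product bond order. For the link to nitrogen, N8-C7 has covered 61% of the way to its product bond order. The carbon-nitrogen bond that stays within the nitrile fragment shows a bond order of 2.22 for C3-N8. The analysis further reports that on average the three forming and breaking bonds stand at 54% of their change in bond order, with a synchronicity of 0.94 at the transition state. As to where the saddle point lies on the way, the blind forecast that the transition state would be central holds: this is a central transition state.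

That leaves your question about the height. The convention comes before the number: energies are given in electronic energy at ωB97M-V/def2-TZVP//B3LYP-D3(BJ)/def2-SVP in the gas phase, unless something else is named, and a barrier is counted from the minimum at the reactant end of the path. Between the two ends the calculation finds a reaction energy in electronic energy between the minima at the two ends of the path at ωB97M-V/def2-TZVP//B3LYP-D3(BJ)/def2-SVP in the gas phase that comes to 0.3 kcal/mol. For the climb itself it gives a barrier in electronic energy above the minimum at the reactant end of the path at ωB97M-V/def2-TZVP//B3LYP-D3(BJ)/def2-SVP in the gas phase that comes to 75.0 kcal/mol. Against that value, the blind forecast of 38.0 kcal/mol for the barrier in electronic energy above the minimum at the reactant end of the path at ωB97M-V/def2-TZVP//B3LYP-D3(BJ)/def2-SVP in the gas phase lies 37.0 kcal/mol under the calculated value.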